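What does the transition state of this fragmentation look like, and what does it cost?

Let us begin with what the forecaster could see, and what it could not. It had the structures, the bonds that change, the level and the medium, and it had no number from the calculation. You can stand in the same place, with the same drawing in front of you:

`[H]/N=[C:2](\C)[C:4](C)(C)[CH2:7][OH:9]>>C[C:4](C)=[CH2:7].[H]/N=[C:2](\C)[OH:9]`

Read the reactant slowly. C2 is the imine carbon, and it carries a methyl group and is joined to C4. C4 carries two methyl groups and is joined to C7, a methylene carbon that holds the hydroxyl oxygen O9. Now compare the two sides of the arrow. C2-O9 forms, C4-C2 breaks, C7-O9 breaks, and C4-C7 rises to a double bond. The atoms C2, C4, C7 and O9 make a ring of four atoms at the transition state, and one molecule leaves as two: `C=C(C)C` and `[H]/N=C(\C)O`.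

From there the forecaster had to reason its way forward. The forecaster judged four-center processes to be disfavored, both geometrically and electronically. It expected the imine nitrogen to accept electron density as O9 swings onto C2. The forecaster also expected the two methyl groups on C4 to stabilize the positive charge developing there. The forecaster judged that this help would go only part of the way, and it settled on a figure for the barrier.

Then it turned to the shape of the saddle point. The forecaster reasoned that the step should be endothermic, since one molecule splits in two, a strong carbon-carbon bond breaks and the imidic acid is not especially stable. It concluded that the transition state would be late, with C2-O9 well advanced and C4-C2 considerably stretched.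

Now we can open the calculation, taking the energies to begin with. Energies are given in electronic energy at ωB97M-V/def2-TZVP//B3LYP-D3(BJ)/def2-SVP in the gas phase, unless something else is named, and a barrier is counted from the minimum at the reactant end of the path. Comparing the two ends of the path, the calculation has a reaction energy of 3.3 kcal/mol in electronic energy between the minima at the two ends of the path at ωB97M-V/def2-TZVP//B3LYP-D3(BJ)/def2-SVP in the gas phase. The climb between them comes out as a barrier of 78.1 kcal/mol in electronic energy above the minimum at the reactant end of the path at ωB97M-V/def2-TZVP//B3LYP-D3(BJ)/def2-SVP in the gas phase. The blind forecast of 62.0 kcal/mol for the barrier in electronic energy above the minimum at the reactant end of the path at ωB97M-V/def2-TZVP//B3LYP-D3(BJ)/def2-SVP in the gas phase was 16.1 kcal/mol too low.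

Next, the geometry, one bond at a time. For the new bond, the optimised structures have C2-O9 measuring 1.35 Å at the product end of the path and C2-O9 measuring 1.55 Å at the transition state. The forecast of 1.85 Å for C2-O9 was 0.30 Å too long.

The carbon-carbon bond that gives way runs from C4-C2 measuring 1.54 Å at the reactant end of the path to C4-C2 measuring 1.90 Å at the transition state. The forecast of 2.20 Å for C4-C2 was 0.30 Å too long.

The bond to the hydroxyl oxygen on the methylene carbon goes from C7-O9 measuring 1.41 Å at the reactant end of the path to C7-O9 measuring 1.82 Å at the transition state.

Lengths give us only part of the answer to your question, and bond orders give us the rest. Charges are IAO charges and bond orders are Wiberg bond orders in the IAO basis, at B3LYP-D3(BJ)/def2-SVP. The saddle point has a C2-O9 bond order of 0.72 at the transition state, a C4-C2 bond order of 0.53 and a C7-O9 bond order of 0.49. Between the two carbons of the alkene, the computed structure carries a C4-C7 bond order of 1.21. The bond order of C4-C2 at the transition state, 0.53, and that of C7-O9, 0.49, are about the same.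

Those bond orders can also be read as progress. C2-O9 has made 66% of its change in bond order at the transition state, and C4-C2 has made 44% of its change in bond order. For the bond to the methylene carbon, C7-O9 has made 50% of its change in bond order. At the transition state, C4-C2 is less advanced than C2-O9. Along the path C2-O9 changes before C4-C2, and along the path the bonds change in one stage. On average the three forming and breaking bonds stand at 54% of their change in bond order at the transition state, with a synchronicity of 0.88 at the transition state. The blind forecast that the transition state would be late does not hold: this is a central transition state.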